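Which bonds have to be made and broken in `Fc1ccc([C:3]2=[C:8](C(F)(F)F)[CH2:2][N:7]=[N:9][CH2:6]2)cc1>>Fc1ccc([C:3]([C:8](C(F)(F)F)=[CH2:2])=[CH2:6])cc1.[N:7]#[N:9]`? As drawn, from left to right, this step is a retro-Diels-Alder loss of dinitrogen from a 3,6-dihydropyridazine to a diene.

What does the starting molecule look like? It is `Fc1ccc([C:3]2=[C:8](C(F)(F)F)[CH2:2][N:7]=[N:9][CH2:6]2)cc1`, a six-membered ring of four carbons and two nitrogens, and the ring runs from C3 through C8, C2, N7, N9 and C6 back to C3. The drawing has a carbon-carbon double bond between C8 and C3 and a nitrogen-nitrogen double bond between N7 and N9.

What sits at these atoms? C2 and C6 are methylene carbons with two hydrogens each and no other substituent; C2 is bonded to N7, and C6 to N9. C8 carries a trifluoromethyl group, and its neighbour C3 carries a para-fluorophenyl group, joined through the ring carbon opposite the fluorine.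

Which bonds go? C2-N7 breaks and C6-N9 breaks, and no bond forms between atoms that start apart.

What becomes of the nitrogens? N7 and N9 leave as the dinitrogen molecule `[N:7]#[N:9]`, and N9-N7 becomes a triple bond.

What becomes of the four carbons? They remain as the open chain C2, C8, C3, C6, which is the diene `[CH2:6]=[C:3]([C:8](=[CH2:2])C(F)(F)F)c1ccc(F)cc1`. C2-C8 rises to a double bond, C3-C6 rises to a double bond, and C8-C3 drops to a single bond. C2 and C6 are now the two methylene ends of the chain.

The geometries are those optimised in the gas phase, and a solvent model enters by single-point energies on them; barriers are heights above the reactant at its lowest located minimum; the level is B3LYP-D3(BJ)/def2-SVP throughout, and the kind of energy is electronic. This step's barrier stands at 10.9 kcal/mol in the gas phase and at 11.9 kcal/mol in a conductor-like polarizable continuum model of toluene, and the shift is +1.0 kcal/mol. Looking at all 345 counted steps of this class, this change of medium moves the barrier by +1.0 kcal/mol in the median; +0.5 kcal/mol to +1.2 kcal/mol covers eight of ten steps; this step belongs to those counted and lies within that span. Where a further step of this class comes in, its barrier in the gas phase plus 1.0 kcal/mol stands for the one in the conductor-like model of toluene, plus or minus 0.5 kcal/mol, the farthest that the span runs from its median; what the margin covers is the shift's spread among the counted steps, not a model's error. Put to this step, the rule gives 10.9 kcal/mol plus 1.0 kcal/mol, or 11.9 kcal/mol: to the tenth the barrier computed in the conductor-like model of toluene; without the 1.0 kcal/mol of the rule the gap is 1.0 kcal/mol.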